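The bonds at stake can be read off the drawn step, `C[C:1]1=[C:7](C(F)(F)F)[CH2:5][O:9][C:2](=O)[CH2:3]1>>C[C:1]([C:7](C(F)(F)F)=[CH2:5])=[CH2:3].O=[C:2]=[O:9]`. C3-C2 and C5-O9 break. C3-C1, C7-C5 and O9-C2 each rise to a double bond, and C1-C7 drops to a single bond.

The reactant `C[C:1]1=[C:7](C(F)(F)F)[CH2:5][O:9][C:2](=O)[CH2:3]1` is a six-membered ring of C1, C7, C5, O9, C2 and C3, with the methyl group on C1 and the trifluoromethyl group on C7. Both breaking bonds lie in that ring, so the ring opens. C2 and O9 leave with the carbonyl oxygen as carbon dioxide, `O=C=O`, and the four carbons C3, C1, C7 and C5 stay joined in a chain as the diene `C=C(C)C(=C)C(F)(F)F`. The step drawn here, read from left to right, is a retro-hetero-Diels-Alder loss of carbon dioxide from a 3,6-dihydro-2-pyranone to a diene.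

The saddle point of this step and the minima on both sides were optimised at B3LYP-D3(BJ)/def2-SVP. Every other level used here is a single point on those geometries. How high is the barrier at the level of the geometry? What do the single points give for the same saddle point? How far does each stand from the geometry's own level? And what is the energy between the two sides of the step?

For the energies, what follows is electronic energy at B3LYP-D3(BJ)/def2-SVP in the gas phase wherever nothing else is named, with each barrier counted from the reactant at its lowest located minimum. The climb from the reactant to the saddle point comes to a barrier of 39.2 kcal/mol in electronic energy above the reactant at its lowest located minimum at B3LYP-D3(BJ)/def2-SVP in the gas phase.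

Now the single points, taken one after another. The series opens with a barrier of 40.2 kcal/mol in electronic energy above the reactant at its lowest located minimum at B3LYP/def2-SVP//B3LYP-D3(BJ)/def2-SVP in the gas phase. It continues with a barrier of 36.3 kcal/mol in electronic energy above the reactant at its lowest located minimum at B3LYP-D3(BJ)/def2-TZVP//B3LYP-D3(BJ)/def2-SVP in the gas phase. The next single point returns a barrier of 42.0 kcal/mol in electronic energy above the reactant at its lowest located minimum at PBE0-D3(BJ)/def2-TZVP//B3LYP-D3(BJ)/def2-SVP in the gas phase. Another yields a barrier of 47.6 kcal/mol in electronic energy above the reactant at its lowest located minimum at M06-2X/6-31G(d)//B3LYP-D3(BJ)/def2-SVP in the gas phase. The series closes with a barrier of 42.6 kcal/mol in electronic energy above the reactant at its lowest located minimum at ωB97X-D/6-311+G(d,p)//B3LYP-D3(BJ)/def2-SVP in the gas phase.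

The same question goes to the two sides of the step, with the diene and carbon dioxide as separate molecules set against the reactant. The starting figure is a 3.2 kcal/mol reaction energy in electronic energy between the separate, relaxed molecules of the two sides at B3LYP-D3(BJ)/def2-SVP in the gas phase. The single points then give a -0.9 kcal/mol reaction energy in electronic energy between the separate, relaxed molecules of the two sides at B3LYP/def2-SVP//B3LYP-D3(BJ)/def2-SVP in the gas phase and a -3.5 kcal/mol reaction energy in electronic energy between the separate, relaxed molecules of the two sides at B3LYP-D3(BJ)/def2-TZVP//B3LYP-D3(BJ)/def2-SVP in the gas phase. Next stand a 5.1 kcal/mol reaction energy in electronic energy between the separate, relaxed molecules of the two sides at PBE0-D3(BJ)/def2-TZVP//B3LYP-D3(BJ)/def2-SVP in the gas phase and a 7.3 kcal/mol reaction energy in electronic energy between the separate, relaxed molecules of the two sides at M06-2X/6-31G(d)//B3LYP-D3(BJ)/def2-SVP in the gas phase. The series closes with a 1.3 kcal/mol reaction energy in electronic energy between the separate, relaxed molecules of the two sides at ωB97X-D/6-311+G(d,p)//B3LYP-D3(BJ)/def2-SVP in the gas phase.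

That leaves the distance of each level from the barrier at the geometry's own level, in the same order. On the dispersion term, at B3LYP-D3(BJ)/def2-SVP, in electronic energy, the D3(BJ) dispersion term moves the barrier, counted from the reactant at its lowest located minimum, by 1.0 kcal/mol, which counts as about the same. For the next single point, set against B3LYP-D3(BJ)/def2-SVP, B3LYP-D3(BJ)/def2-TZVP//B3LYP-D3(BJ)/def2-SVP lowers the barrier, counted from the reactant at its lowest located minimum, by 2.9 kcal/mol, both in electronic energy in the gas phase. Then, set against B3LYP-D3(BJ)/def2-SVP, PBE0-D3(BJ)/def2-TZVP//B3LYP-D3(BJ)/def2-SVP raises the barrier, counted from the reactant at its lowest located minimum, by 2.8 kcal/mol, both in electronic energy in the gas phase. Next, set against B3LYP-D3(BJ)/def2-SVP, M06-2X/6-31G(d)//B3LYP-D3(BJ)/def2-SVP raises the barrier, counted from the reactant at its lowest located minimum, by 8.4 kcal/mol, both in electronic energy in the gas phase. Lastly, set against B3LYP-D3(BJ)/def2-SVP, ωB97X-D/6-311+G(d,p)//B3LYP-D3(BJ)/def2-SVP raises the barrier, counted from the reactant at its lowest located minimum, by 3.4 kcal/mol, both in electronic energy in the gas phase.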